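How far does the barrier of this step depend on the kind of calculation, and what should I allow for on the next step of its kind?

Take the step as drawn, `C[C:9](N/[C:4](N)=[CH:7]/O)=[O:2]>>C[C@@:9]12N[C@:4]1(N)[C@@H:7](O)[O:2]2`: C9 carries a methyl group and a double bond to O2, C4 carries an amino group, and C7 carries a hydroxyl group and a hydrogen. A carbon-carbon bond forms, a carbon-oxygen bond forms, a carbon-carbon double bond becomes a single bond and a carbon-oxygen double bond becomes a single bond: this step and the other members of its class, steps that start from one molecule, taken from a public data set and computed anew, share this pattern of bonds. Membership goes by the changing bonds and by which of them share an atom, not by what else the molecule bears; the largest member has 9 non-hydrogen atoms.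

The reactant is an open chain with no ring, an enol joined to an acetyl group through an amide nitrogen. That nitrogen bears a hydrogen and links C9 to C4, so C9 and C4 stand one nitrogen apart. C7 ends the chain, double-bonded to C4.

C9-C4 forms across that nitrogen, and C7-O2 forms between the end of the chain and the carbonyl oxygen. C4-C7 drops to a single bond, and C9-O2 drops to a single bond.

The product `C[C@@:9]12N[C@:4]1(N)[C@@H:7](O)[O:2]2` has two new rings fused at the new C9-C4 bond: a three-membered ring of C9, the nitrogen and C4, and a four-membered ring of C9, C4, C7 and O2. C9, C4 and C7 are now saturated ring carbons, and O2 is an ether oxygen bridging C7 and C9.

Electronic energies in the gas phase, barriers from the minimum at the reactant end of the path; both levels on geometries from B3LYP-D3(BJ)/def2-SVP. -1.1 kcal/mol: by so much this step's barrier moves from B3LYP/def2-SVP, 81.4 kcal/mol, to B3LYP-D3(BJ)/def2-SVP, 80.3 kcal/mol. The class's own record, 118 steps computed alike: a median move of -0.4 kcal/mol, eight of ten from -0.9 kcal/mol to +0.4 kcal/mol: this step lies under the lower end of that span. A small median move, -0.4 kcal/mol: the allowance is what to mind; for a next step computed alike expect the barrier at B3LYP-D3(BJ)/def2-SVP within 0.8 kcal/mol of its barrier at B3LYP/def2-SVP plus the class's median: of the steps counted, eight of ten or more bear that out. Taken as it is, this step's barrier at B3LYP/def2-SVP misses the one at B3LYP-D3(BJ)/def2-SVP by 1.1 kcal/mol; with the median added it reads 81.0 kcal/mol and misses by 0.7 kcal/mol: within the allowance; the allowance is the greater distance from the median to an end of the span, so a step past the end nearer the median may still lie within it. This step is itself among the 118 steps counted.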